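Start with the groups you can read off the drawing: `[H]/N=[CH:8]\[CH2:1][CH:6](C)[O:5]C>>C[CH:6]=[CH2:1].[H]/N=[CH:8]\[O:5]C`. On the left stands a single molecule, an open chain. You see that C6 bears a methyl group, one hydrogen and a methoxy group, attached through O5. Next to it, C1 is a methylene carbon, and it links C6 to C8. At the end of the chain, C8 bears one hydrogen and a double bond to a nitrogen, which carries a hydrogen of its own. The steps of one class all share one pattern of changing bonds between the same elements; in this step a carbon-oxygen bond forms, a carbon-carbon bond breaks, a carbon-oxygen bond breaks and a carbon-carbon single bond becomes a double bond; the members are steps that start from one molecule, taken from two public data sets and computed anew. The sorting looks at the changing bonds and at which of them share an atom, at nothing beyond in the molecule; the members hold up to 10 non-hydrogen atoms. Which bonds change here, and between which atoms? One bond forms and two break. C8-O5 forms, joining the imine carbon to the oxygen of the methoxy group. C1-C8 breaks, and so does C6-O5. And the shape of the transition state? At the saddle point the reacting atoms C8, C1, C6 and O5 form a ring of four atoms. What comes out at the far end? You get two molecules. In propene, C6-C1 rises to a double bond, with C6 bearing the methyl group and C1 now a methylene end. In the other product, C8 now bears O5, and with it the methoxy group. Gas phase, electronic energies, barriers from the minimum at the reactant end of the path; the geometries come from B3LYP-D3(BJ)/def2-SVP. This step's barrier reads 71.9 kcal/mol at B3LYP-D3(BJ)/def2-SVP and 76.3 kcal/mol at ωB97M-V/def2-TZVP, a move by +4.4 kcal/mol. The class's own record, 343 steps computed alike: a median move of +3.6 kcal/mol, eight of ten from +0.9 kcal/mol to +6.6 kcal/mol: this step lies inside that span. What to allow for on a next step of this class computed alike: 3.0 kcal/mol around the barrier at B3LYP-D3(BJ)/def2-SVP with the class's median added, as in eight of ten or more of these steps. Left as it stands, this step's 71.9 kcal/mol at B3LYP-D3(BJ)/def2-SVP lies 4.4 kcal/mol from its barrier at ωB97M-V/def2-TZVP; once the median is added the distance is 0.8 kcal/mol (the sum: 75.5 kcal/mol): within the allowance. The 343 steps counted include this step.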